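In the azide `Clc1ccccc1[N:2]=[N+:4]=[N-:9]`, N2 is bonded to a benzene ring, and the chlorine sits on the ring carbon next to the one that holds N2; N4 in the middle of the nitrogen chain bears the formal positive charge, and the terminal N9 bears the formal negative charge. In the alkene `CO/[CH:1]=[CH:3]/C`, C1 carries the methoxy group and C3 carries the methyl group. The step as drawn reads `Clc1ccccc1[N:2]=[N+:4]=[N-:9].CO/[CH:1]=[CH:3]/C>>CO[C@H:1]1[N:9]=[N:4][N:2](c2ccccc2Cl)[C@@H:3]1C`. Two bonds form, N2-C3 and N9-C1, and they close a ring of C1, N9, N4, N2 and C3. In the product the methoxy group stands on the carbon bonded to N9, and the methyl group on the carbon bonded to N2, which keeps its chlorinated ring. N2-N4 drops to a single bond, and C3-C1 drops to a single bond as well. As drawn, from left to right, this step is a 1,3-dipolar cycloaddition of an azide to an alkene.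

At the saddle point the reacting atoms form a ring of five atoms. This saddle point and the minima on both sides were optimised at B3LYP-D3(BJ)/def2-SVP in the gas phase, and every other level named here is a single point on those structures. How high is the barrier, what does the step release or cost overall, and how far do these numbers differ from level to level? Energies are given in electronic energy at B3LYP-D3(BJ)/def2-SVP in the gas phase and a barrier is counted from the separated molecules, unless something else is named.

The calculation gives a 14.6 kcal/mol barrier above the separated molecules, in electronic energy at B3LYP-D3(BJ)/def2-SVP in the gas phase. For the step overall it has a reaction energy of -27.7 kcal/mol between the separate, relaxed molecules of the two sides, in electronic energy at B3LYP-D3(BJ)/def2-SVP in the gas phase.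

The next single point leaves off the dispersion term and arrives at a 23.0 kcal/mol barrier above the separated molecules, in electronic energy at B3LYP/def2-SVP//B3LYP-D3(BJ)/def2-SVP in the gas phase. Its entry for the step overall is a reaction energy of -20.0 kcal/mol between the separate, relaxed molecules of the two sides, in electronic energy at B3LYP/def2-SVP//B3LYP-D3(BJ)/def2-SVP in the gas phase. At B3LYP-D3(BJ)/def2-SVP, in electronic energy, the D3(BJ) dispersion term lowers the barrier, counted from the separated molecules, by 8.4 kcal/mol.

The next two levels share one functional and differ in their basis sets. The first of them comes to an 18.5 kcal/mol barrier above the separated molecules, in electronic energy at M06-2X/6-31G(d)//B3LYP-D3(BJ)/def2-SVP in the gas phase. Beside that stands a reaction energy of -35.0 kcal/mol between the separate, relaxed molecules of the two sides, in electronic energy at M06-2X/6-31G(d)//B3LYP-D3(BJ)/def2-SVP in the gas phase. With B3LYP-D3(BJ)/def2-SVP as the reference, M06-2X/6-31G(d)//B3LYP-D3(BJ)/def2-SVP gives a barrier, counted from the separated molecules, that is 3.9 kcal/mol higher, in electronic energy in the gas phase.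

The second basis set brings a 19.3 kcal/mol barrier above the separated molecules, in electronic energy at M06-2X/6-311+G(d,p)//B3LYP-D3(BJ)/def2-SVP in the gas phase. The step overall comes out with a reaction energy of -32.8 kcal/mol between the separate, relaxed molecules of the two sides, in electronic energy at M06-2X/6-311+G(d,p)//B3LYP-D3(BJ)/def2-SVP in the gas phase. With B3LYP-D3(BJ)/def2-SVP as the reference, M06-2X/6-311+G(d,p)//B3LYP-D3(BJ)/def2-SVP gives a barrier, counted from the separated molecules, that is 4.7 kcal/mol higher, in electronic energy in the gas phase.

One further functional, with a basis set of its own, remains, and it yields a 22.7 kcal/mol barrier above the separated molecules, in electronic energy at ωB97X-D/def2-TZVP//B3LYP-D3(BJ)/def2-SVP in the gas phase. Its counterpart for the step overall is a reaction energy of -29.1 kcal/mol between the separate, relaxed molecules of the two sides, in electronic energy at ωB97X-D/def2-TZVP//B3LYP-D3(BJ)/def2-SVP in the gas phase. With B3LYP-D3(BJ)/def2-SVP as the reference, ωB97X-D/def2-TZVP//B3LYP-D3(BJ)/def2-SVP gives a barrier, counted from the separated molecules, that is 8.1 kcal/mol higher, in electronic energy in the gas phase.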